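Each reaction joins a three-nitrogen chain to a terminal alkyne. In the methoxycarbonyl member the chain is `C/[N:4]=[N+:2](\C)[N-:3]C(=O)OC`, in the trifluoroacetyl member it is `C/[N:4]=[N+:2](\C)[N-:3]C(=O)C(F)(F)F`, and the alkyne in both is `[CH:6]#[C:7]c1cccs1`. Methyl groups sit on N2 and N4, and the acyl group sits on N3. On the alkyne, C6 carries hydrogen and C7 carries the thienyl ring.

What is changed, and how near the reacting atoms does it sit? The group on N3 is the one change, and N3 itself gains a bond. N3-C6 forms, N4-C7 forms, and the product holds a five-membered ring of N2, N3, N4, C7 and C6, drawn for the methoxycarbonyl member in `COC(=O)[N-:3]/[N+:2](C)=[N:4]/C.c1csc([C:7]#[CH:6])c1>>COC(=O)[N:3]1[N:2](C)[N:4](C)[C:7](c2cccs2)=[CH:6]1`. Both groups join N3 through a carbonyl carbon. They differ in what stands on that carbon: a methoxy oxygen in one, a trifluoromethyl group in the other.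

What should that do to the barrier? The forecaster reasoned that N3 would act as the nucleophilic end of the dipole and that C6 would be the electrophilic site. It argued that anything draining charge from N3 should slow the reaction. The methoxycarbonyl group was thought to be a moderate acceptor that would leave a fair share of negative charge on N3. The trifluoroacetyl group was expected to pull density from N3 and to leave a weaker nucleophile. The forecaster concluded that the trifluoroacetyl member should carry a penalty in its barrier. The forecaster reasoned that this penalty should stay limited because the change sat on a single terminus and the alkyne would be no strong electrophile.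

Unless something else is named, an energy here is an electronic energy at ωB97M-V/def2-TZVP on geometries from B3LYP-D3(BJ)/def2-SVP in the gas phase, and a barrier is counted from the separated molecules. On the order of the two barriers: the blind forecast that the methoxycarbonyl member would have the lower barrier holds: the barrier in electronic energy above the separated molecules at ωB97M-V/def2-TZVP//B3LYP-D3(BJ)/def2-SVP in the gas phase for the methoxycarbonyl member, 10.4 kcal/mol, is lower than that for the trifluoroacetyl member, 12.1 kcal/mol. The blind forecast of 2.5 kcal/mol for the gap by which the methoxycarbonyl member would lie below the other, both barriers taken in electronic energy above the separated molecules at ωB97M-V/def2-TZVP//B3LYP-D3(BJ)/def2-SVP in the gas phase, came out 0.8 kcal/mol too large, which counts as a hit. Across the pair, the barrier in electronic energy above the separated molecules at ωB97M-V/def2-TZVP//B3LYP-D3(BJ)/def2-SVP in the gas phase of the methoxycarbonyl member lies 1.7 kcal/mol below that of the trifluoroacetyl member.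

What do the two transition states look like? In both members the reacting atoms form a ring of five atoms there. The bond orders are of Wiberg's kind, in the IAO basis, at B3LYP-D3(BJ)/def2-SVP. The transition state is early in both members. How far have N4-C7 and N3-C6 come, and how evenly? The two members are about the same in the mean share of their change in bond order that the two forming bonds have made, the share of its change in bond order that N4-C7 has made, the share of its change in bond order that N3-C6 has made and the synchronicity, all at the transition state.

Where does each step end? The methoxycarbonyl member closes to `COC(=O)N1C=C(c2cccs2)N(C)N1C` and the trifluoroacetyl member to `CN1C(c2cccs2)=CN(C(=O)C(F)(F)F)N1C`. The reaction energy in electronic energy between the separate, relaxed molecules of the two sides at ωB97M-V/def2-TZVP//B3LYP-D3(BJ)/def2-SVP in the gas phase for the trifluoroacetyl member, -64.0 kcal/mol, and that for the methoxycarbonyl member, -64.5 kcal/mol, are about the same.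

And with the barriers taken at the level of the geometries? The barrier in electronic energy above the separated molecules at B3LYP-D3(BJ)/def2-SVP in the gas phase for the trifluoroacetyl member, 5.3 kcal/mol, and that for the methoxycarbonyl member, 4.3 kcal/mol, are about the same.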